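Look at the two molecules before anything else. The furan `COC(=O)[c:7]1[cH:9][cH:1][cH:3]o1` is a five-membered ring with one oxygen, and it carries a methyl ester group on C7, the ring carbon next to that oxygen. On the other side of the ring oxygen stands C3, which bears only a hydrogen. C9 and C1 are the two remaining ring carbons, each with one hydrogen. The partner, `C[N:6]=[O:8]`, is a nitrogen-oxygen double bond, N6-O8, with a methyl group on N6.

What has to happen to reach `COC(=O)[C@]12C=C[C@H](ON1C)O2`? Read it off the labelled equation, `COC(=O)[c:7]1o[cH:3][cH:1][cH:9]1.C[N:6]=[O:8]>>COC(=O)[C@:7]12O[C@H:3]([CH:1]=[CH:9]1)[O:8][N:6]2C`. C7-N6 forms and C3-O8 forms. C7-C9 drops to a single bond, C1-C3 drops to a single bond, and N6-O8 drops to a single bond, while C9-C1 rises to a double bond. You see that the nitrogen ends up on the carbon that holds the ester group, and the oxygen on the carbon that holds hydrogen. At the saddle point the reacting atoms form a ring of six atoms, and its shape is exo. The geometry of that saddle point, and of the minima on both sides, was optimised at B3LYP-D3(BJ)/def2-SVP in the gas phase.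

Now the questions. How high is the barrier? And how does the number differ once the energy is taken at another level on those same structures? You need a convention before any energy: unless something else is named, an energy here is an electronic energy at B3LYP-D3(BJ)/def2-SVP in the gas phase, and a barrier is counted from the separated molecules.

Take the shifts ahead of the barriers themselves. For one of the two other levels, set against B3LYP-D3(BJ)/def2-SVP, M06-2X/def2-TZVP//B3LYP-D3(BJ)/def2-SVP raises the barrier, counted from the separated molecules, by 3.6 kcal/mol, both in electronic energy in the gas phase. For the other one, set against B3LYP-D3(BJ)/def2-SVP, ωB97X-D/def2-TZVP//B3LYP-D3(BJ)/def2-SVP raises the barrier, counted from the separated molecules, by 6.2 kcal/mol, both in electronic energy in the gas phase.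

Where does that leave the barrier itself? In the computed energies, the barrier in electronic energy above the separated molecules in the gas phase, always with the saddle point and the minima on both sides as optimised at B3LYP-D3(BJ)/def2-SVP, comes to 20.7 kcal/mol at B3LYP-D3(BJ)/def2-SVP, 24.2 kcal/mol at M06-2X/def2-TZVP and 26.9 kcal/mol at ωB97X-D/def2-TZVP.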